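What sits on the reacting atoms? The drawing says it: `CC[C:5]#[N+:4][CH2-:1].CCC[C:7]#[N:8]>>CCC[C:7]1=[N:8][CH2:1][N:4]=[C:5]1CC`. On the left, C5 carries an ethyl group, C1 is a methylene end bonded to N4, and N4 stands between the two. In the second molecule, C7 carries a propyl group and N8 is the open end of the cyano group. The step drawn here, read from left to right, is a 1,3-dipolar cycloaddition of a nitrile ylide to a nitrile. Two bonds have to form, C5-C7 and C1-N8, so a five-membered ring closes, with the ethyl and propyl groups on neighbouring ring carbons and the methylene between the two nitrogens.

What is a barrier for this step worth before a level is attached to it? The saddle point and the minima on both sides were optimised at B3LYP-D3(BJ)/def2-SVP in the gas phase; each further level here is a single point on those structures. Three questions stay open. How high is the barrier? How far apart do the two sides lie? How much does each number differ from level to level?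

Energies are given in electronic energy at B3LYP-D3(BJ)/def2-SVP in the gas phase, unless something else is named, and a barrier is counted from the separated molecules. For the optimised saddle point, the calculation finds a 5.5 kcal/mol barrier in electronic energy above the separated molecules at B3LYP-D3(BJ)/def2-SVP in the gas phase. The step carries a reaction energy of -61.7 kcal/mol in electronic energy between the separate, relaxed molecules of the two sides at B3LYP-D3(BJ)/def2-SVP in the gas phase.

Is that figure tied to its level? The test begins with B3LYP/def2-SVP. The same saddle point now shows a 10.9 kcal/mol barrier in electronic energy above the separated molecules at B3LYP/def2-SVP//B3LYP-D3(BJ)/def2-SVP in the gas phase. Between the two sides lies a reaction energy of -55.6 kcal/mol in electronic energy between the separate, relaxed molecules of the two sides at B3LYP/def2-SVP//B3LYP-D3(BJ)/def2-SVP in the gas phase. In electronic energy in the gas phase, the change from B3LYP-D3(BJ)/def2-SVP to B3LYP/def2-SVP//B3LYP-D3(BJ)/def2-SVP raises the barrier, counted from the separated molecules, by 5.4 kcal/mol.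

What of PBE0-D3(BJ)/def2-SVP? On these structures the step has a 4.4 kcal/mol barrier in electronic energy above the separated molecules at PBE0-D3(BJ)/def2-SVP//B3LYP-D3(BJ)/def2-SVP in the gas phase. The two sides come with a reaction energy of -72.1 kcal/mol in electronic energy between the separate, relaxed molecules of the two sides at PBE0-D3(BJ)/def2-SVP//B3LYP-D3(BJ)/def2-SVP in the gas phase. In electronic energy in the gas phase, the change from B3LYP-D3(BJ)/def2-SVP to PBE0-D3(BJ)/def2-SVP//B3LYP-D3(BJ)/def2-SVP lowers the barrier, counted from the separated molecules, by 1.1 kcal/mol.

And PBE0-D3(BJ)/def2-TZVP, whose name differs in the basis set? Here the saddle point shows a 6.1 kcal/mol barrier in electronic energy above the separated molecules at PBE0-D3(BJ)/def2-TZVP//B3LYP-D3(BJ)/def2-SVP in the gas phase. The step carries a reaction energy of -67.4 kcal/mol in electronic energy between the separate, relaxed molecules of the two sides at PBE0-D3(BJ)/def2-TZVP//B3LYP-D3(BJ)/def2-SVP in the gas phase. In electronic energy in the gas phase, the change from B3LYP-D3(BJ)/def2-SVP to PBE0-D3(BJ)/def2-TZVP//B3LYP-D3(BJ)/def2-SVP moves the barrier, counted from the separated molecules, by 0.6 kcal/mol, which counts as about the same.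

One name remains to be checked, M06-2X/def2-TZVP. The same structures yield a 9.4 kcal/mol barrier in electronic energy above the separated molecules at M06-2X/def2-TZVP//B3LYP-D3(BJ)/def2-SVP in the gas phase. Between the two sides stands a reaction energy of -60.4 kcal/mol in electronic energy between the separate, relaxed molecules of the two sides at M06-2X/def2-TZVP//B3LYP-D3(BJ)/def2-SVP in the gas phase. In electronic energy in the gas phase, the change from B3LYP-D3(BJ)/def2-SVP to M06-2X/def2-TZVP//B3LYP-D3(BJ)/def2-SVP raises the barrier, counted from the separated molecules, by 3.9 kcal/mol.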